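In the step `C=[C:6](C(C)=O)[CH2:5][C:7](CN)=[O:4]>>C=[C:6](C(C)=O)[O:4][C:7](CN)=[CH2:5]`, an acetyl group and a terminal methylene sit on C6, while an aminomethyl group and the carbonyl oxygen O4 sit on C7. By its class are meant the steps of two public data sets, computed anew, that share its pattern of bonds formed, broken and changed in order between the same elements. The reactant is an open-chain ketone with its carbonyl at C7. The methylene C5 links that carbonyl carbon to C6, and C6 is an alkene carbon joined directly to the carbonyl carbon of the acetyl group. This gives the molecule two ketone groups, one alkene and a primary amino group at the end of the aminomethyl arm. Neither side carries a formal charge, and neither side holds a ring as drawn.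

Four atoms take part in the change: C6, C5, C7 and O4. The C6-O4 bond forms and the C6-C5 bond breaks, which moves the alkene carbon C6 from carbon to oxygen. The C7-C5 bond rises to a double bond, and the C7-O4 bond drops to a single bond. At the saddle point, the reacting atoms form a ring of four atoms. No hydrogen changes its place, and C5 bears two hydrogens on both sides of the arrow. The acetyl group, the terminal methylene on C6 and the aminomethyl group have no bond among those that change.

The product is an open-chain ether, new in two respects: O4 bridges the two alkene carbons C6 and C7, and C5 is a terminal methylene on C7.

On geometries from B3LYP-D3(BJ)/def2-SVP throughout: electronic energies in the gas phase, with barriers from the minimum at the reactant end of the path. 82.9 kcal/mol at B3LYP/def2-SVP, 82.7 kcal/mol at B3LYP-D3(BJ)/def2-SVP: this step's barrier moves by -0.2 kcal/mol between the two. The 241 steps of its class computed alike show +0.3 kcal/mol in the median for that change, eight of ten between -0.4 kcal/mol and +0.7 kcal/mol: this step lies inside that span. A small median move, +0.3 kcal/mol: what counts on a next step of this class computed alike is the allowance, 0.7 kcal/mol around the barrier at B3LYP/def2-SVP with the median added: it held in eight of ten or more of these steps. For this step the sum is 83.2 kcal/mol and the barrier at B3LYP-D3(BJ)/def2-SVP 82.7 kcal/mol: 0.5 kcal/mol apart, within the allowance; with nothing added the two barriers lie 0.2 kcal/mol apart; this step is one of the 241 steps counted.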